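How far along its path does the saddle point of this ring opening lie, and does the step go with the others of its class?

Good question, and we can take it slowly. Begin at the reactant end of the path, where no bond has started to change. The step as drawn is `COC[C@@H:9]1[C:1](=O)[C:6](C)=[C:2]1C>>COC/[CH:9]=[C:2](\C)[C:6](C)=[C:1]=O`. As drawn, from left to right, this step is an electrocyclic ring opening of a cyclobutenone to a vinylketene.

Let us read the reactant atom by atom. Its ring has four members, all carbon: C1, C6, C2 and C9, joined in that order and closed by the bond from C9 back to C1. C1 is the carbonyl carbon of the ketone: it carries a doubly bonded oxygen and has single bonds to C6 and to C9. C6 and C2 share the ring's double bond. Each of these two carbons bears a methyl group. C2 is also joined to C9 by a single bond. C9 is the one saturated carbon of the ring. It bears a hydrogen and a methoxymethyl group, whose methylene carbon stands directly on C9, with the ether oxygen one atom further out, and the drawing gives C9 a defined configuration.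

Now follow the labels across the arrow. C1-C9 breaks. That is the one connection between atoms that is lost, and no new connection appears, so the ring is gone and an open chain remains, running C9, C2, C6, C1 and ending at the oxygen. The other three changes are changes of bond order. C1-C6 rises to a double bond, and C1 now has double bonds to both C6 and the oxygen: this is the ketene end of the chain. C2-C9 rises to a double bond. C6-C2 drops to a single bond, and it now stands between the two double bonds of the chain.

The groups stay on the atoms that carried them. The methyl groups remain on C6 and C2, in the middle of the chain, and the hydrogen and the methoxymethyl group remain on C9, which is now an alkene carbon at the far end from the ketene.

Counted from the minimum at the reactant end of the path, the energies are electronic, at B3LYP-D3(BJ)/def2-SVP in the gas phase; how far a bond has come is measured by the share made of its change in Wiberg bond order from end to end of the path. 28.2 kcal/mol up to the saddle point, +7.3 kcal/mol from end to end of the path. The saddle point in numbers: C1-C9 2.13 Å (bond order 0.41). The breaking bond has come 59% of its way at the saddle point; the 632 steps of its class computed alike show a median of 59%, eight of ten between 56% and 63%: this step lies inside that span. Halved at the median of their reaction energies, -1.5 kcal/mol, these steps show a median of 58% at the saddle points of the half with the lower reaction energies and of 60% in the other half: in this class the bonds have come less far at the saddle points of the steps with the lower reaction energies; this step is of the half with the higher reaction energies. Three classes, computed alike and ordered by their median reaction energies, each with that median and, behind it, the median of how far the bonds have come at its saddle points: 3,848 steps of the kind a Diels-Alder reaction: -34.9 kcal/mol, 35%; 162 steps of the kind a [3,3]-sigmatropic rearrangement of an allylic cyanate or thiocyanate to an isocyanate or isothiocyanate: -29.8 kcal/mol, 38%; this step's own class, 632 steps: -1.5 kcal/mol, 59%. A next step of this step's class has 4 points to allow for around the class's median: eight of ten or more of its steps keep within that; less far the lower that next step's reaction energy.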